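`CC/[N:4]=[C:3](C)/[CH:8]=[C:1](/C)[O:6][C:5](C)=O>>CC[N:4](/[C:3](C)=[CH:8]\[C:1](C)=[O:6])[C:5](C)=O`

`C[C:5](=O)[O:6]/[C:1](C)=[CH:8]\[C:3](C)=[N:4]\c1ccco1>>C[C:5](=O)[N:4](c1ccco1)/[C:3](C)=[CH:8]\[C:1](C)=[O:6]`

Taken from left to right as drawn, the one reaction is a 1,5-shift of an acyl group from oxygen to nitrogen and so is the other.

The single change between the two structures is the group on N4: the ethyl member carries an ethyl group there, the 2-furyl member a 2-furyl group. Each left-hand side is an open chain with N4 at one end, doubly bonded to C3. C3 bears a methyl group and is joined to C8, which bears a hydrogen and is doubly bonded to C1. C1 bears a methyl group and O6, and O6 holds an acetyl group through its carbonyl carbon, C5. Each right-hand side has the acetyl group on N4 and O6 as a ketone oxygen on C1.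

Reading one side against the other, N4-C5 forms and O6-C5 breaks. C3-C8 rises to a double bond. C1-O6 rises to a double bond. N4-C3 drops to a single bond. C8-C1 drops to a single bond. These changes are the same in both members.

On each side, the changed group stands directly on N4, an atom whose bonds change. The ethyl group is attached through its methylene carbon, the 2-furyl group through the ring carbon next to the ring oxygen. On the left-hand side, C3 is the neighbour of N4 in the chain; on the right-hand side, C3 and C5 both are.

The level B3LYP-D3(BJ)/def2-SVP and the gas phase are common to the four reaction energies; reaction energies are ranked with their signs, the more negative being the lower, and not ranked at 1.0 kcal/mol or less apart; reactants and products keep the structures optimised at B3LYP-D3(BJ)/def2-SVP, where their harmonic frequencies are computed as well; both reaction energies are defined alike: the difference between the reactant and the product, each at its lowest located minimum, with the left-hand side subtracted; each free energy is that of ideal gases at 1 atm and 298.15 K.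

The ethyl member has a reaction energy of -11.5 kcal/mol in electronic energy, the 2-furyl member one of -4.7 kcal/mol; the two differ by 6.8 kcal/mol, with the ethyl member the lower.

In free energy, -10.0 kcal/mol is computed as the reaction energy of the ethyl member, -4.7 kcal/mol as that of the 2-furyl member; the two differ by 5.3 kcal/mol, with the ethyl member the lower.

The difference, the 2-furyl member's reaction energy less the ethyl member's, is what a formal exchange would cost or give: the 2-furyl member's reaction forwards together with the ethyl member's backwards.

As the kind of energy changes, the ethyl member's reaction energy shifts by +1.5 kcal/mol, the 2-furyl member's by 0.0 kcal/mol; that takes the difference from +6.8 kcal/mol to +5.3 kcal/mol: a change of 1.5 kcal/mol.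

For 168 pairs from 147 reactions of the class, one reaction energy shifts by 1.5 kcal/mol and a pair's difference by 0.6 kcal/mol (median sizes); in eight pairs out of ten the difference changes by 1.1 kcal/mol at most; for the 107 pairs that can be ranked in electronic energy, the ranking in free energy is the same in 98, reversed in none and too close to call in 9; this pair is part of that count.

On a further pair from this class, the difference in electronic energy is kept as the estimate in free energy, with 1.1 kcal/mol either way covering eight cases out of ten; the lower member stays the lower in 98 of 107 pairs that can be ranked; one reaction energy alone shifts by 1.5 kcal/mol in the median, at least double the 0.6 kcal/mol of a difference; the counts compare one setting with the other and give no verdict on the harmonic treatment.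

Carried over unchanged, this pair's difference would be off by 1.5 kcal/mol, outside the 1.1 kcal/mol allowed; and the ethyl member keeps the lower reaction energy from electronic energy to free energy.

How often such an estimate holds was counted on some computed cases of the class; for further cases it may hold less often.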